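Student: If somebody sees only the drawn structures of this ring closure, how close can a forecast of its barrier and its transition state come?

Tutor: Begin with what the forecaster could see. It had the open chain `C[C:5](/[NH+]=[N:6]/O)=[CH:4]/[CH2-:2]`, the ring `C[C:5]1=[CH:4][CH2:2][N:6](O)N1`, the list of bonds that change, and the name of the method. It had no energy, no distance and no bond order from the calculation.

The drawings say this. C2 is a terminal methylene carbon with a formal negative charge. It is joined to C4, C4 to C5, C5 to a protonated nitrogen with a formal positive charge, and that nitrogen to N6. N6 bears the hydroxyl group and C5 the methyl group. C2-N6 forms, so the chain closes to a ring of five atoms, drawn without formal charges.

Now the reasoning. The forecaster judged that the open chain with its two opposite charges would be an unstable starting point. It reasoned that cancelling both charges through a single new bond should release a great deal of energy. The forecaster thought that the chain ends would already lie near where the ring wants them, and that the methylene end would need only a slight turn. For so energy-rich a starting point the forecaster expected a saddle point that still looks like the open chain. The new bond was expected to be still long there, and the climb was expected to be small.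

Then the calculation, and geometry comes first. The reacting atoms form a ring of five atoms at the saddle point, and the path has a single stage. The optimised saddle point has a C2-N6 distance of 2.15 Å at the transition state, to be set beside a C2-N6 distance of 1.49 Å at the product end of the path. On that distance, the blind forecast of 2.25 Å for C2-N6 at the transition state came out 0.10 Å too long, which counts as a hit.

How far has the bonding come at that point? One definition is needed here: by bond order is meant the Wiberg bond order in the IAO basis, by charge the IAO charge, at B3LYP-D3(BJ)/def2-SVP. The new contact carries a bond order of 0.51 for C2-N6 at the transition state, and C2-N6 stands at 42% of its change in bond order. Along the carbon chain stand a bond order of 1.37 for C2-C4 and a bond order of 1.49 for C5-C4. The carbon end carries -0.32 e on C2 at the reactant end of the path and -0.24 e on C2 at the transition state. For the nitrogen end the values are -0.16 e on N6 at the reactant end of the path and -0.11 e on N6 at the transition state. As to where the saddle point lies along the path, the blind forecast that the transition state would be early does not hold: this is a central transition state.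

The energies remain, and they need a convention: what follows is electronic energy at M06-2X/def2-TZVP on geometries from B3LYP-D3(BJ)/def2-SVP in the gas phase wherever nothing else is named, with each barrier counted from the minimum at the reactant end of the path. Ring closure comes with a reaction energy in electronic energy between the minima at the two ends of the path at M06-2X/def2-TZVP//B3LYP-D3(BJ)/def2-SVP in the gas phase that comes to -24.0 kcal/mol. The climb to the saddle point is a barrier in electronic energy above the minimum at the reactant end of the path at M06-2X/def2-TZVP//B3LYP-D3(BJ)/def2-SVP in the gas phase that comes to 16.0 kcal/mol. The blind forecast of 8.0 kcal/mol for the barrier in electronic energy above the minimum at the reactant end of the path at M06-2X/def2-TZVP//B3LYP-D3(BJ)/def2-SVP in the gas phase came out 8.0 kcal/mol too low.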